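In `CC(C)(C)OC[CH:1]=[O+:8][BH3-:9]>>CC(C)(C)OC[CH2:1][O:8][BH2:9]`, H9-C1 forms. B9-H9 breaks, and one hydrogen crosses from boron to the carbonyl carbon. The starting molecule is an aldehyde with borane held on its oxygen. O8 carries B9 and is drawn with a positive charge. B9 carries three hydrogens, H9 among them, and is drawn with a negative charge. C1 is the formyl carbon, double-bonded to O8, with one hydrogen of its own and a methylene group as its other neighbour. That methylene group carries an ether oxygen, and this oxygen carries a tert-butyl group. C1-O8 drops to a single bond in the same step. The product is an alkoxyborane with no formal charges: C1 now bears two hydrogens, the former H9 being the new one, and B9 now bears two hydrogens beside O8.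

Of this reaction's class 44 reactions are computed by us and summarised on a card (the numbers of one class's reactions, counted together); each is, as drawn, a hydride shift from boron to carbon in the Lewis adduct of a borane and a carbonyl compound; they all start from the adduct of an aldehyde whose formyl group stands on a CH2 group, and borane or dimethylborane, and have their barrier counted from that adduct, not from the free reactants. The level is ωB97M-V/def2-TZVP//B3LYP-D3(BJ)/def2-SVP in the gas phase, the energies are electronic, and a barrier counts from the minimum at the reactant end of the path. 12.6 kcal/mol is the card's median barrier, and 9.7 kcal/mol to 14.0 kcal/mol holds eight of ten of its barriers. As an estimate for a member left out, the median of the others has a mean absolute error of 1.6 kcal/mol; for 73% of the members it lies within two kcal/mol. For this reaction, left out of the count, the card says 12.5 kcal/mol. This reaction's own calculation finds a barrier of 14.0 kcal/mol. The range of eight in ten of the card's barriers has this one at its upper edge, within 0.1 kcal/mol of that end. The estimate stands 1.5 kcal/mol too low, which is about as large as the 1.6 kcal/mol that the card errs by on the mean. At the saddle point, eight of ten of the card's reactions show H9-C1 at 1.92 Å to 2.12 Å; estimate 2.05 Å, calculation 2.01 Å; eight of ten of the card's reactions show B9-H9 at 1.24 Å to 1.26 Å; estimate 1.25 Å, calculation 1.25 Å.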